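`CO[C:2]1=[CH:5][C:3](=O)[C@H:4]1C(C)C`

The four-membered ring of the reactant holds four carbons, and each carries something different. C2 bears a methoxy group through its oxygen and shares the ring's double bond with C5, which bears a hydrogen. C3 is the carbonyl carbon of the ring ketone. C4 is the saturated ring carbon; it bears a hydrogen and an isopropyl group. C4 is bonded to C2 and to C3, so the carbonyl group and the methoxy-bearing alkene carbon both sit next to it. The step as drawn is `CO[C:2]1=[CH:5][C:3](=O)[C@H:4]1C(C)C>>CO/[C:2]([CH:5]=[C:3]=O)=[CH:4]\C(C)C`. The step drawn here, read from left to right, is an electrocyclic ring opening of a cyclobutenone to a vinylketene.

Reading the two sides against each other, C3-C4 breaks and the ring is gone. C3-C5 rises to a double bond, which makes C3 the central carbon of a ketene with its oxygen still attached. C2-C4 rises to a double bond as well, and C5-C2 drops to a single bond. The methoxy group stays on C2 and the isopropyl group stays on C4.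

From these structures alone one would expect a single pericyclic transition state, with no intermediate and no second event. The forecaster reasoned that opening the four-membered ring should drive the step, and that forming the ketene should offset much of that gain. The forecaster thought that the methoxy group on C2 should lower the transition state a little by stabilizing the developing delocalized system. The isopropyl group on C4 was thought to add a small further lowering. The forecaster expected a barrier of the normal height for this class of opening, reduced a little by the methoxy group. The forecaster reasoned that a near-thermoneutral step and a bond needing to stretch should place the transition state roughly midway. The forecaster concluded that the path should run as one smooth stage.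

The path can now be followed from its reactant end. For all that comes next, unless something else is named, an energy here is an electronic energy at B3LYP-D3(BJ)/def2-SVP in the gas phase, and a barrier is counted from the minimum at the reactant end of the path. Likewise, the bond orders are of Wiberg's kind, in the IAO basis. The bond to watch on the climb is C3-C4, which links the carbonyl carbon to the isopropyl-bearing carbon. 50% into the stretch of the path in which the bonds change, the electronic energy at B3LYP-D3(BJ)/def2-SVP in the gas phase stands at 24.4 kcal/mol above the minimum at the reactant end of the path; C3-C4 is 2.09 Å long (bond order 0.48). Where along the path does this bond make its change? C3-C4 reaches half of its change at 50% of the stretch of the path in which the bonds change.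

Where does the transition state lie? The transition state comes at 55% of that stretch. As to the position of the saddle point, the blind forecast that the transition state would be central holds: judged by how far the bond changes have come, the transition state is central. How high does the saddle point stand? The calculation gives a barrier of 24.8 kcal/mol in electronic energy above the minimum at the reactant end of the path at B3LYP-D3(BJ)/def2-SVP in the gas phase. Beside it stands a barrier of 27.8 kcal/mol in electronic energy above the minimum at the reactant end of the path at ωB97M-V/def2-TZVP//B3LYP-D3(BJ)/def2-SVP in the gas phase. The blind forecast of 30.0 kcal/mol for the barrier in electronic energy above the minimum at the reactant end of the path at B3LYP-D3(BJ)/def2-SVP in the gas phase came out 5.2 kcal/mol too high. And how do the bond changes run along the path? The blind forecast that the path would run in one stage holds: along the path the bonds change in one stage.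

Beyond the saddle point the same bond is the next thing to look at. 76% into the stretch of the path in which the bonds change, the electronic energy at B3LYP-D3(BJ)/def2-SVP in the gas phase stands at 20.9 kcal/mol above the minimum at the reactant end of the path; C3-C4 is 2.39 Å long (bond order 0.16). The point at 76% of that stretch is not the path's end: its energy stands 13.4 kcal/mol above the minimum at the product end of the path. Overall, the step has a reaction energy in electronic energy between the minima at the two ends of the path at B3LYP-D3(BJ)/def2-SVP in the gas phase that comes to 7.5 kcal/mol. At this level, the step is more uphill than the near-thermoneutral one that the forecaster expected.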